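`COC[CH2:8][OH:1].C1C[C:5](=[O:6])C1>>COC[CH:8]=[O:1].C1C[CH:5]([OH:6])C1`

`FC(F)[CH2:8][OH:1].C1C[C:5](=[O:6])C1>>FC(F)[CH:8]=[O:1].C1C[CH:5]([OH:6])C1`

Taken from left to right as drawn, the one reaction is an uncatalysed transfer of two hydrogens from an alcohol to a carbonyl group and so is the other.

One group differs between the two reactions, and it is the group on C8: methoxymethyl in the methoxymethyl member, difluoromethyl in the difluoromethyl member. Left-hand side of the methoxymethyl member: the alcohol `COC[CH2:8][OH:1]` and the ketone `[O:6]=[C:5]1CCC1`. Left-hand side of the difluoromethyl member: the alcohol `[OH:1][CH2:8]C(F)F` and that same ketone. The ketone is a four-membered ring. Right-hand side of the methoxymethyl member: the aldehyde `COC[CH:8]=[O:1]` and the ring alcohol `[OH:6][CH:5]1CCC1`. Right-hand side of the difluoromethyl member: the aldehyde `[O:1]=[CH:8]C(F)F` and that same ring alcohol. In both members, the right-hand side has two bonds that the left-hand side lacks: H8-C5 and H1-O6. Two bonds are gone: H8-C8 and O1-H1. C8-O1 rises to a double bond, and C5-O6 drops to a single bond. The changed group is bonded directly to C8 on each side, which puts it on an atom whose bonds change. The methoxy oxygen of the methoxymethyl member and the two fluorines of the difluoromethyl member are each bonded to the group's carbon, the carbon joined to C8.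

Right-hand side less left-hand side, taken between the separate, relaxed molecules of the two sides: that is either member's reaction energy; the same structures, optimised at B3LYP-D3(BJ)/def2-SVP, are used for both kinds of energy, and the harmonic frequencies come from that level; what is compared throughout is the reaction energy at B3LYP-D3(BJ)/def2-SVP in the gas phase; which member has the lower, that is the more negative, reaction energy is said only for differences above 1.0 kcal/mol; in the free energies the temperature is 298.15 K and each molecule is an ideal gas at 1 atm. The reaction energies in electronic energy are 8.9 kcal/mol (the methoxymethyl member) and 13.3 kcal/mol (the difluoromethyl member); the methoxymethyl member's reaction energy is the lower of the two, by 4.4 kcal/mol. The methoxymethyl member's reaction energy in free energy amounts to 9.8 kcal/mol, the difluoromethyl member's to 13.9 kcal/mol; the difference comes to 4.1 kcal/mol, and the lower value belongs to the methoxymethyl member. The difluoromethyl member's reaction energy less the methoxymethyl member's equals the energy of an exchange on paper, in which the difluoromethyl member's reaction runs forwards and the methoxymethyl member's backwards. On going from electronic energy to free energy the reaction energy of the methoxymethyl member shifts by +0.9 kcal/mol, the one of the difluoromethyl member by +0.6 kcal/mol; the difference between the two changes by 0.3 kcal/mol, from +4.4 kcal/mol to +4.1 kcal/mol. In this class, where 242 pairs of 215 reactions are counted, 0.4 kcal/mol is the median size of a difference's change, 0.9 kcal/mol that of a reaction energy's shift; in eight pairs out of ten the change is 0.9 kcal/mol or less; ranking is possible in electronic energy for 153 pairs: in free energy the ranking comes out the same in 142, opposite in none, too close to call in 11; this pair is part of that count. If a further pair from the class is to be judged, take the difference in free energy to be its value in electronic energy: within 0.9 kcal/mol of that value eight times out of ten; the ranking is kept in 142 of 153 ranked pairs; single reaction energies are shifted at least twice as much, 0.9 kcal/mol against 0.4 kcal/mol in the median; the 0.9 kcal/mol reflects how the differences scatter, not how accurate the harmonic treatment is. This pair: a change of 0.3 kcal/mol in the difference, within the 0.9 kcal/mol that covers eight pairs in ten; the ranking is the same both times: the methoxymethyl member lies lower in electronic energy and in free energy.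

How often such an estimate holds was counted on some computed cases of the class; for further cases it may hold less often.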